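Look first at what sits on the reacting atoms in `N#CC[N:1]=[N+:4]=[N-:3].C[C:8]#[C:7]c1ccoc1>>C[c:8]1[n:3][n:4][n:1](CC#N)[c:7]1-c1ccoc1`. N1 of the azide carries a cyanomethyl group, and N3 is the bare terminal nitrogen. C7 of the alkyne carries a furan ring, and C8 carries a methyl group. Which bonds are new? They are N1-C7 and N3-C8, and the product holds a ring of five atoms. The step drawn here, read from left to right, is a 1,3-dipolar cycloaddition of an azide to an alkyne.

How hard should this be? The forecaster reasoned that the cyanomethyl group would make the azide a somewhat better electrophilic partner. It expected the furan ring and the methyl group to raise the filled orbital of the alkyne. The forecaster judged that pairing reasonable but not strongly activated. It expected the furan ring to twist slightly out of conjugation as the new bond to C7 developed. The forecaster concluded that nothing here should make the barrier cheap. It reasoned that trading a triple bond and an azide for a heteroaromatic ring with two new sigma bonds should be strongly exothermic. It expected some of that gain to be lost between the neighbouring furan and cyanomethyl groups.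

Now fix the ground rules: unless the sentence names something else, read every energy as electronic energy at ωB97M-V/def2-TZVP on geometries from B3LYP-D3(BJ)/def2-SVP in the gas phase and every barrier as measured from the separated molecules. Which kind of energy are you quoting? Start from the bare electronic energy, where the calculation finds a barrier of 18.7 kcal/mol in electronic energy above the separated molecules at ωB97M-V/def2-TZVP//B3LYP-D3(BJ)/def2-SVP in the gas phase. The blind forecast of 25.0 kcal/mol for the barrier in electronic energy above the separated molecules at ωB97M-V/def2-TZVP//B3LYP-D3(BJ)/def2-SVP in the gas phase came out 6.3 kcal/mol too high.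

Zero-point energy is the vibrational energy that a molecule keeps even at the lowest point of its potential well. With that term included, you have a barrier of 19.4 kcal/mol in electronic energy with zero-point energy above the separated molecules at ωB97M-V/def2-TZVP//B3LYP-D3(BJ)/def2-SVP in the gas phase. Enthalpy gives a barrier of 19.0 kcal/mol in enthalpy above the separated molecules at ωB97M-V/def2-TZVP//B3LYP-D3(BJ)/def2-SVP in the gas phase. Free energy brings a barrier of 32.5 kcal/mol in free energy (harmonic, 1 atm) above the separated molecules at ωB97M-V/def2-TZVP//B3LYP-D3(BJ)/def2-SVP in the gas phase. Handle the low modes differently and you arrive at a barrier of 33.1 kcal/mol in free energy (low modes after Grimme, 1 atm) above the separated molecules at ωB97M-V/def2-TZVP//B3LYP-D3(BJ)/def2-SVP in the gas phase. Switch the standard state and you reach a barrier of 30.6 kcal/mol in free energy (harmonic, 1 M) above the separated molecules at ωB97M-V/def2-TZVP//B3LYP-D3(BJ)/def2-SVP in the gas phase. Both changes at once give a barrier of 31.2 kcal/mol in free energy (low modes after Grimme, 1 M) above the separated molecules at ωB97M-V/def2-TZVP//B3LYP-D3(BJ)/def2-SVP in the gas phase.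

Keep the geometries and swap the method: what then? The barrier in electronic energy above the separated molecules in the gas phase, always with the saddle point and the minima on both sides as optimised at B3LYP-D3(BJ)/def2-SVP, comes to 13.3 kcal/mol at B3LYP-D3(BJ)/def2-SVP, 11.7 kcal/mol at B3LYP-D3(BJ)/6-31G(d), 17.3 kcal/mol at ωB97X-D/def2-SVP and 18.7 kcal/mol at ωB97M-V/def2-TZVP. Now compare two of these with the method of the geometries. Set against B3LYP-D3(BJ)/def2-SVP, B3LYP-D3(BJ)/6-31G(d)//B3LYP-D3(BJ)/def2-SVP lowers the barrier, counted from the separated molecules, by 1.6 kcal/mol; both barriers are in electronic energy in the gas phase. Set against B3LYP-D3(BJ)/def2-SVP, ωB97X-D/def2-SVP//B3LYP-D3(BJ)/def2-SVP raises the barrier, counted from the separated molecules, by 4.0 kcal/mol; both barriers are in electronic energy in the gas phase.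

Last comes the medium around the molecules. At B3LYP-D3(BJ)/def2-SVP, in electronic energy, a conductor-like polarizable continuum model of toluene in place of the gas phase raises the barrier, counted from the separated molecules, by 1.7 kcal/mol. The second model of that solvent gives its own figure: at B3LYP-D3(BJ)/def2-SVP, in electronic energy, the SMD (solvation model based on density) continuum model of toluene in place of the gas phase raises the barrier, counted from the separated molecules, by 1.1 kcal/mol. The same pair of models serves for a second solvent. At B3LYP-D3(BJ)/def2-SVP, in electronic energy, a conductor-like polarizable continuum model of acetonitrile in place of the gas phase raises the barrier, counted from the separated molecules, by 3.1 kcal/mol. With the other model, at B3LYP-D3(BJ)/def2-SVP, in electronic energy, the SMD (solvation model based on density) continuum model of acetonitrile in place of the gas phase raises the barrier, counted from the separated molecules, by 2.6 kcal/mol.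

Where does the step lead? The path ends with a -65.6 kcal/mol reaction energy in electronic energy between the minima at the two ends of the path at ωB97M-V/def2-TZVP//B3LYP-D3(BJ)/def2-SVP in the gas phase. Next stands a -63.8 kcal/mol reaction energy in electronic energy between the minima at the two ends of the path at B3LYP-D3(BJ)/def2-SVP in the gas phase. You also get a -73.0 kcal/mol reaction energy in electronic energy between the separate, relaxed molecules of the two sides at ωB97M-V/def2-TZVP//B3LYP-D3(BJ)/def2-SVP in the gas phase. The blind forecast of -55.0 kcal/mol for the reaction energy in electronic energy between the separate, relaxed molecules of the two sides at ωB97M-V/def2-TZVP//B3LYP-D3(BJ)/def2-SVP in the gas phase came out 18.0 kcal/mol too high.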